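A: In `C[N+:1](=[CH2:2])[CH-:7]/[CH:4]=[CH:6]/C>>C[N:1]1[CH2:2][C@@H:6](C)[CH:4]=[CH:7]1` one bond has to be made, C2-C6, and none has to be broken outright. N1-C2 drops to a single bond, C4-C6 drops to a single bond, and C7-C4 rises to a double bond.

B: Read me the reactant atom by atom.

A: It is an open chain of five atoms: C2, N1, C7, C4, C6. C2 is a methylene end, N1 carries a methyl group and the formal positive charge, C7 carries the formal negative charge, and C6 carries the other methyl group. The two ends of that chain are C2 and C6.

B: So joining them closes a ring?

A: Yes, a five-membered ring of N1, C2, C6, C4 and C7, and the drawn product has no formal charges. The step drawn here, read from left to right, is a 1,5-electrocyclisation of a C-vinyl azomethine ylide.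

B: Where do the structures come from, and what is still open?

A: The saddle point and the minima on both sides were optimised at B3LYP-D3(BJ)/def2-SVP, and every other level is a single point on those structures. The level is B3LYP-D3(BJ)/def2-SVP in the gas phase, the energies are given in electronic energy and a barrier is counted from the reactant at its lowest located minimum, unless something else is named. Two questions are open: how high is the saddle point above the reactant, and how far does that number differ from level to level?

B: Start with the level of the geometry.

A: The calculation finds an 11.5 kcal/mol barrier above the reactant at its lowest located minimum, in electronic energy at B3LYP-D3(BJ)/def2-SVP in the gas phase.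

B: And the first single point?

A: That one brings an 11.9 kcal/mol barrier above the reactant at its lowest located minimum, in electronic energy at B3LYP/6-31G(d)//B3LYP-D3(BJ)/def2-SVP in the gas phase.

B: Now another functional on that same basis set.

A: Here we have a 10.1 kcal/mol barrier above the reactant at its lowest located minimum, in electronic energy at M06-2X/6-31G(d)//B3LYP-D3(BJ)/def2-SVP in the gas phase.

B: What about another functional on the basis set of the geometry?

A: This time the single point delivers a 10.4 kcal/mol barrier above the reactant at its lowest located minimum, in electronic energy at PBE0-D3(BJ)/def2-SVP//B3LYP-D3(BJ)/def2-SVP in the gas phase.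

B: Which level is left?

A: Last comes a 9.6 kcal/mol barrier above the reactant at its lowest located minimum, in electronic energy at ωB97M-V/def2-TZVP//B3LYP-D3(BJ)/def2-SVP in the gas phase.

B: Now the other end of the path. What separates the open chain from the ring?

A: The level of the geometry has a reaction energy that comes to -36.0 kcal/mol between the reactant and the product, each at its lowest located minimum, in electronic energy at B3LYP-D3(BJ)/def2-SVP in the gas phase. The first single point brings a reaction energy that comes to -36.7 kcal/mol between the reactant and the product, each at its lowest located minimum, in electronic energy at B3LYP/6-31G(d)//B3LYP-D3(BJ)/def2-SVP in the gas phase. Next stands a reaction energy that comes to -44.6 kcal/mol between the reactant and the product, each at its lowest located minimum, in electronic energy at M06-2X/6-31G(d)//B3LYP-D3(BJ)/def2-SVP in the gas phase. Then comes a reaction energy that comes to -41.8 kcal/mol between the reactant and the product, each at its lowest located minimum, in electronic energy at PBE0-D3(BJ)/def2-SVP//B3LYP-D3(BJ)/def2-SVP in the gas phase. The series closes with a reaction energy that comes to -44.4 kcal/mol between the reactant and the product, each at its lowest located minimum, in electronic energy at ωB97M-V/def2-TZVP//B3LYP-D3(BJ)/def2-SVP in the gas phase.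

B: Back to the barrier. Set each single point against the level of the geometry, in the same order: which way, and by how much?

A: Set against B3LYP-D3(BJ)/def2-SVP, B3LYP/6-31G(d)//B3LYP-D3(BJ)/def2-SVP moves the barrier, counted from the reactant at its lowest located minimum, by 0.4 kcal/mol: the two values count as about the same; both barriers are in electronic energy in the gas phase.

B: The second one?

A: Set against B3LYP-D3(BJ)/def2-SVP, M06-2X/6-31G(d)//B3LYP-D3(BJ)/def2-SVP lowers the barrier, counted from the reactant at its lowest located minimum, by 1.4 kcal/mol; both barriers are in electronic energy in the gas phase.

B: And the third?

A: Set against B3LYP-D3(BJ)/def2-SVP, PBE0-D3(BJ)/def2-SVP//B3LYP-D3(BJ)/def2-SVP lowers the barrier, counted from the reactant at its lowest located minimum, by 1.1 kcal/mol; both barriers are in electronic energy in the gas phase.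

B: That leaves the final level.

A: Set against B3LYP-D3(BJ)/def2-SVP, ωB97M-V/def2-TZVP//B3LYP-D3(BJ)/def2-SVP lowers the barrier, counted from the reactant at its lowest located minimum, by 1.9 kcal/mol; both barriers are in electronic energy in the gas phase.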